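The forecaster thought at once of a hydrogen wandering inside a ring diene. The reactant is `CCOC(=O)[C@H:1]1[CH:9]=[CH:4][CH:5]=[CH:3]C1`, a six-membered ring with two conjugated double bonds. C1 is the saturated ring carbon that carries both the ester group and H1. C3 stands at the other end of the chain that runs from C1 over C9, C4 and C5.

What has to change can be read off the drawings. H1-C1 breaks and H1-C3 forms. C1-C9 rises to a double bond and C9-C4 drops to a single bond. C4-C5 rises to a double bond and C5-C3 drops to a single bond. The product is `CCOC(=O)[C:1]1=[CH:9][CH:4]=[CH:5][CH2:3]C1`, in which C3 is a saturated carbon and the ester group stands on a doubly bonded carbon.

How would such a step run? The forecaster pictured a single pericyclic event, with the hydrogen passing between the two ends of the chain while partly bonded to both.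

How costly should it be? The forecaster reasoned that a six-membered ring keeps its two termini apart, so that the ring would have to pucker to let the hydrogen bridge them. That should make the climb harder than in a five-membered ring. The forecaster argued that the ester group would ease it by conjugating with the delocalised transition state. It reasoned as well that the ester group would conjugate with the new double bond of the product and should make the product the more stable side.

Where should the saddle point lie? The forecaster concluded that the hydrogen would sit roughly midway and that the transition state would be central. Both partial bonds to H1 were expected to be long, with the breaking one expected to be a little shorter than the forming one.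

Now the calculation, and the geometry to begin with. The breaking bond starts from an H1-C1 distance of 1.11 Å at the reactant end of the path. The optimised saddle point, with the ester carbonyl group s-trans to the forming C1-C9 double bond, has an H1-C1 distance of 1.51 Å at the transition state. On this bond, the forecast of 1.42 Å for H1-C1 is 0.09 Å shorter than the calculated value and counts as a hit.

The forming bond comes next. The same structure shows an H1-C3 distance of 1.54 Å, on the way to an H1-C3 distance of 1.11 Å at the product end of the path. The blind forecast of 1.50 Å for H1-C3 at the transition state is 0.04 Å shorter than the calculated value and counts as a hit.

What moves at the saddle point? The structure has a single imaginary frequency of 1514i cm-1. Within that motion, of the stretching of the two forming and breaking bonds in the imaginary mode, H1-C1 makes up 53%, and of the stretching of the two forming and breaking bonds in the imaginary mode, H1-C3 makes up 47%.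

How high is the climb? A word on conventions is needed here: barriers are counted from the reactant at its lowest located minimum; unless something else is named they are given in electronic energy, in the gas phase, at ωB97M-V/def2-TZVP//B3LYP-D3(BJ)/def2-SVP. Across the functionals, the barrier in electronic energy above the reactant at its lowest located minimum in the gas phase, always with the saddle point and the minima on both sides as optimised at B3LYP-D3(BJ)/def2-SVP, comes to 38.7 kcal/mol at B3LYP-D3(BJ)/def2-SVP, 39.6 kcal/mol at B3LYP-D3(BJ)/def2-TZVP, 41.1 kcal/mol at M06-2X/def2-TZVP, 37.3 kcal/mol at PBE0-D3(BJ)/def2-TZVP and 41.2 kcal/mol at ωB97M-V/def2-TZVP. The surrounding medium can be asked about too: going from the gas phase to a conductor-like polarizable continuum model of toluene at B3LYP-D3(BJ)/def2-SVP, in electronic energy, moves the barrier, counted from the reactant at its lowest located minimum, by 0.1 kcal/mol, which counts as about the same. Likewise, going from the gas phase to a conductor-like polarizable continuum model of acetonitrile at B3LYP-D3(BJ)/def2-SVP, in electronic energy, moves the barrier, counted from the reactant at its lowest located minimum, by 0.2 kcal/mol, which counts as about the same. The two sides of the step are separated by a -3.8 kcal/mol reaction energy in electronic energy between the separate, relaxed molecules of the two sides at ωB97M-V/def2-TZVP//B3LYP-D3(BJ)/def2-SVP in the gas phase. The calculation finds a 41.2 kcal/mol barrier in electronic energy above the reactant at its lowest located minimum at ωB97M-V/def2-TZVP//B3LYP-D3(BJ)/def2-SVP in the gas phase. As for that height, the blind forecast of 33.0 kcal/mol for the barrier in electronic energy above the reactant at its lowest located minimum at ωB97M-V/def2-TZVP//B3LYP-D3(BJ)/def2-SVP in the gas phase lies 8.2 kcal/mol under the calculated value.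

How far have the bonds come at the top? For what follows, the charges are IAO charges and the bond orders are of Wiberg's kind, in the IAO basis, at B3LYP-D3(BJ)/def2-SVP. The hydrogen is bound by an H1-C1 bond order of 0.43 at the transition state and an H1-C3 bond order of 0.42. Around the carbon chain the saddle point carries a C1-C9 bond order of 1.32, a C9-C4 bond order of 1.49 and a C4-C5 bond order of 1.41. The chain is completed by a C5-C3 bond order of 1.42. Counted as progress, H1-C1 stands at 52% of its change in bond order, and H1-C3 stands at 45% of its change in bond order. Over the pair, the two forming and breaking bonds have made 48% of their change in bond order on average. Followed along the whole path, along the path H1-C1 and H1-C3 change together, and along the path the bonds change in one stage. With regard to the place of the saddle point, the blind forecast that the transition state would be central holds: this is a central transition state.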